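Note to self on the step `C[N:4]=[C:2]=[CH2:5].N=[C:7]=[CH2:1]>>[H]/N=[C:7](\[N:4](C)[C:2]#[CH:5])[CH3:1]`. The forecaster's first thought was that the lone pair on N4 should be the attacking site of the methyl-bearing ketenimine. The forecaster reasoned that C7 of the other molecule should be the site that receives it. As N4 bonds to C7, the electrons of that molecule were expected to drift toward its terminal carbon C1, which should then be able to pick up H5 from C5.

On the barrier, the forecaster argued that the main cost should lie in moving the hydrogen, since a vinylic carbon-hydrogen bond was thought to be strong and C1 was expected to be a reluctant acceptor. The forecaster thought the nitrogen-carbon bond would polarise the system and would ease the climb. For the geometry, the forecaster pictured the hydrogen roughly midway but closer to C5, since it assumed that the nitrogen-carbon bond would go first and would pull the hydrogen along. The breaking bond should then be stretched moderately, and the forming bond to C1 should be the longer of the two. The forecaster judged the conversion to be exothermic and expected a central transition state.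

What the drawn structures say on their own: N4-C7 forms, C1-H5 forms, C5-H5 breaks. The carbon-carbon link C2-C5 is drawn double on the left and triple on the right, C2-N4 and C1-C7 drop from double to single, and C1 ends up as a methyl carbon on the amidine. At the saddle point the reacting atoms H5, C5, C2, N4, C7 and C1 make a ring of six atoms. For naming, partner A is `[CH2:5]=[C:2]=[N:4]C`, which bears C2, N4, C5 and H5, and partner B is `[CH2:1]=[C:7]=N`, which bears C1 and C7.

Now the calculation, geometry to start with. The optimised saddle point has a C1-H5 distance of 1.32 Å at the transition state, against a C1-H5 distance of 1.10 Å at the product end of the path. On that forming bond, the blind forecast of 1.45 Å for C1-H5 at the transition state was 0.13 Å too long, which counts as a hit. The bond that gives up the hydrogen starts with a C5-H5 distance of 1.09 Å at the reactant end of the path and shows a C5-H5 distance of 1.49 Å at the transition state. The forecast of 1.30 Å for C5-H5 was 0.19 Å too short. The heavy-atom contact is still at an N4-C7 distance of 2.28 Å, where the product has an N4-C7 distance of 1.41 Å at the product end of the path.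

Next question: how far has each bond come? A convention for this part: by bond order is meant the Wiberg bond order in the IAO basis, by charge the IAO charge, at B3LYP-D3(BJ)/def2-SVP. In these terms C1-H5 has covered 57% of the way to its product bond order at the transition state, and C5-H5 has covered 64% of the way to its product bond order. For the nitrogen-carbon bond, N4-C7 has covered 23% of the way to its product bond order. As for the sequence, along the path C1-H5 changes before N4-C7, and along the path C5-H5 changes before N4-C7. The forecaster's guess that the nitrogen-carbon bond would go first does not hold. The summary figure: on average the three forming and breaking bonds stand at 48% of their change in bond order at the transition state. Regarding the place of the saddle point on the path, the blind forecast that the transition state would be central holds: the transition state is central.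

Last, the energies. Convention again: unless something else is named, an energy here is an electronic energy at ωB97M-V/def2-TZVP on geometries from B3LYP-D3(BJ)/def2-SVP in the gas phase, and a barrier is counted from the separated molecules. Where does the cost sit? Splitting the two molecules apart at the saddle-point geometry, the electronic distortion energy of partner A at B3LYP-D3(BJ)/def2-SVP in the gas phase, 51.7 kcal/mol, is larger than that of partner B, 16.6 kcal/mol. Set against that is an electronic interaction energy of -30.4 kcal/mol between the two distorted partners at the transition state at B3LYP-D3(BJ)/def2-SVP in the gas phase. On the geometry's own level the climb comes out as a barrier of 38.0 kcal/mol in electronic energy above the separated molecules at B3LYP-D3(BJ)/def2-SVP in the gas phase. The single point on top of it yields a barrier of 45.8 kcal/mol in electronic energy above the separated molecules at ωB97M-V/def2-TZVP//B3LYP-D3(BJ)/def2-SVP in the gas phase. For the height of the climb, the blind forecast of 32.0 kcal/mol for the barrier in electronic energy above the separated molecules at ωB97M-V/def2-TZVP//B3LYP-D3(BJ)/def2-SVP in the gas phase was 13.8 kcal/mol too low.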